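What can be read off the reactant `F[C:2]([O:7][CH2:9][CH:1]=[CH2:6])=[CH2:3]` before any energy is known? C2 carries a fluorine, the ether oxygen O7 and a double bond to the methylene end C3. O7 is tied through the methylene C9 to the vinyl group made of C1 and C6. In the product `F[C:2](=[O:7])[CH2:3][CH2:6][CH:1]=[CH2:9]` the fluorine still sits on C2, now a carbonyl carbon. The drawn structures require this much: C3-C6 forms and O7-C9 breaks. C2-O7 rises to a double bond, and so does C9-C1. C3-C2 drops to a single bond, as does C1-C6. The reacting atoms form a ring of six atoms at the transition state, in a chair shape.

How high should the climb be? The forecaster reasoned that the fluorine on C2 would steady the carbonyl-like arrangement as it develops. It reasoned that the barrier should therefore lie below that of the parent ether without fluorine. For the energy of reaction, the forecaster expected a strong release from trading a carbon-carbon double bond for a carbon-oxygen double bond. It thought that the fluorine on the new carbonyl carbon would add to the release.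

A number needs its convention: unless something else is named, an energy here is an electronic energy at ωB97M-V/def2-TZVP on geometries from B3LYP-D3(BJ)/def2-SVP in the gas phase, and a barrier is counted from the reactant at its lowest located minimum. The calculation gives a barrier of 23.3 kcal/mol in electronic energy above the reactant at its lowest located minimum at ωB97M-V/def2-TZVP//B3LYP-D3(BJ)/def2-SVP in the gas phase. On the climb, the blind forecast of 25.0 kcal/mol for the barrier in electronic energy above the reactant at its lowest located minimum at ωB97M-V/def2-TZVP//B3LYP-D3(BJ)/def2-SVP in the gas phase came out 1.7 kcal/mol too high, which counts as a hit. For the whole step the calculation gives a reaction energy of -33.1 kcal/mol in electronic energy between the separate, relaxed molecules of the two sides at ωB97M-V/def2-TZVP//B3LYP-D3(BJ)/def2-SVP in the gas phase. On that quantity, the blind forecast of -22.0 kcal/mol for the reaction energy in electronic energy between the separate, relaxed molecules of the two sides at ωB97M-V/def2-TZVP//B3LYP-D3(BJ)/def2-SVP in the gas phase came out 11.1 kcal/mol too high.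

Which number does another level of theory return for this geometry? By the calculation, the same saddle point gives a barrier in electronic energy above the reactant at its lowest located minimum in the gas phase of 18.8 kcal/mol at B3LYP-D3(BJ)/def2-SVP, 17.1 kcal/mol at B3LYP-D3(BJ)/def2-TZVP, 26.4 kcal/mol at M06-2X/def2-SVP and 23.3 kcal/mol at ωB97M-V/def2-TZVP. Against the geometry's own level, going from B3LYP-D3(BJ)/def2-SVP to B3LYP-D3(BJ)/def2-TZVP//B3LYP-D3(BJ)/def2-SVP, in electronic energy in the gas phase, lowers the barrier by 1.6 kcal/mol. With the other functional, going from B3LYP-D3(BJ)/def2-SVP to M06-2X/def2-SVP//B3LYP-D3(BJ)/def2-SVP, in electronic energy in the gas phase, raises the barrier by 7.6 kcal/mol. What does a surrounding medium do? In the calculation, going from the gas phase to a conductor-like polarizable continuum model of toluene at B3LYP-D3(BJ)/def2-SVP, in electronic energy, moves the barrier by 0.6 kcal/mol, which counts as about the same.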